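What happens in this step, bond by bond, and what does the calculation say about its barrier?

Let us begin with the groups on and next to the reacting atoms in the drawing: `CC(N[CH:4](C)O)[CH:6]=[O:7]>>CC1N[C:4](C)(O)[CH:6]1[OH:7]`. Its class: steps of two public data sets, computed anew, in which bonds between the same elements form, break and change their order in the same pattern.

The reactant `C[CH:4](O)NC(C)[CH:6]=[O:7]` is one open chain with a different functional group at each end. C4 carries a methyl group, a hydroxyl group, the hydrogen H4 and a nitrogen, so that end of the chain is a hemiaminal. The nitrogen bears one hydrogen of its own and links C4 to a carbon that holds a methyl group and a hydrogen. That carbon is the direct neighbour of C6. C6 is an aldehyde carbon, with one hydrogen and a double bond to O7. Between C4 and C6, then, lie the nitrogen and one carbon.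

Now for the changes, all of them in the same step. C4-H4 breaks and O7-H4 forms, so H4 passes from a carbon to an oxygen. C4-C6 forms, joining the two ends of the chain. C6-O7 drops to a single bond. That makes two bonds formed and one broken, with one further bond changing its order. The nitrogen and its carbon neighbour take no part in this list of changes. No atom enters or leaves, so the product is an isomer of the reactant. At the saddle point, C4, C6, O7 and H4 form a ring of four atoms.

The product `CC1N[C:4](C)(O)[CH:6]1[OH:7]` has a new ring of four atoms: C4, C6, the carbon holding the methyl group, and the nitrogen. C4 now bears C6 where it held H4, and C6 bears a hydroxyl group made of O7 and the former H4.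

Counted from the minimum at the reactant end of the path: electronic energies, gas phase, geometries from B3LYP-D3(BJ)/def2-SVP throughout.

This step's barrier is 85.1 kcal/mol at B3LYP/def2-SVP and 84.4 kcal/mol at B3LYP-D3(BJ)/def2-SVP: it moves by -0.7 kcal/mol. The 95 steps of its class computed alike show -0.5 kcal/mol in the median for that change, eight of ten between -1.4 kcal/mol and 0.0 kcal/mol: this step lies inside that span. A small median move, -0.5 kcal/mol: what counts on a next step of this class computed alike is the allowance, 0.9 kcal/mol around the barrier at B3LYP/def2-SVP with the median added: it held in eight of ten or more of these steps. This step's own sum, 84.6 kcal/mol, misses its barrier at B3LYP-D3(BJ)/def2-SVP by 0.2 kcal/mol: within the allowance; without the median added the miss is 0.7 kcal/mol; this step is itself among the 95 steps counted.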